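Which bonds have to be made and broken between the labelled atoms of `c1coc(/[CH:5]=[CH:9]/[CH2:1][B:6]2OCCO2)c1>>c1coc([C@H:5]([CH:9]=[CH2:1])[B:6]2OCCO2)c1`? As drawn, from left to right, this step is a 1,3-borotropic shift of an allylboron compound. B6-C5 has to form and B6-C1 has to break, and B6 has one carbon neighbour on each side of the arrow. The reactant is a chain of three carbons, C5, C9 and C1, with a furan ring at one end and a boron-containing ring at the other. C5 carries one hydrogen and is attached to the furan ring through the ring carbon next to the furan oxygen. C5 and C9 are joined by a double bond, drawn trans: the furan ring on C5 and C1 on C9 stand on opposite sides of it. C9 carries one hydrogen. C1 is a methylene group, joined by single bonds to C9 and to B6. B6 is the boron of a saturated five-membered ring, in which it is bonded to two oxygen atoms linked by a two-carbon bridge; with C1, this gives B6 three neighbours. No atom carries a formal charge. Along the chain, C9-C5 drops to a single bond and C1-C9 rises to a double bond. The bonds of the furan ring and of the boron-containing ring stand outside the list of changes. In the product `[CH2:1]=[CH:9][C@H:5]([B:6]1OCCO1)c1ccco1`, C5 bears four different groups, the furan ring, a hydrogen, B6 and C9, and is a stereocentre, drawn as one enantiomer; C1 is now the terminal methylene group of a vinyl group on C5. Electronic energies in the gas phase, barriers from the reactant at its lowest located minimum; both levels on geometries from B3LYP-D3(BJ)/def2-SVP. This step's barrier reads 43.6 kcal/mol at B3LYP-D3(BJ)/def2-SVP and 45.8 kcal/mol at B3LYP-D3(BJ)/def2-TZVP, a move by +2.2 kcal/mol. Among the 87 steps of its class computed alike the median move is +2.2 kcal/mol; between +1.6 kcal/mol and +2.8 kcal/mol lie eight of ten: this step lies inside that span. The barrier at B3LYP-D3(BJ)/def2-SVP with the class's median added came within 0.6 kcal/mol of the barrier at B3LYP-D3(BJ)/def2-TZVP in eight of ten or more of these steps: allow for as much on a next step of the class. On this step itself 43.6 kcal/mol with the median added gives 45.8 kcal/mol, 0.0 kcal/mol from the 45.8 kcal/mol at B3LYP-D3(BJ)/def2-TZVP: within that allowance; without the median added the miss is 2.2 kcal/mol; this step is one of the 87 steps counted.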